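Student: If the geometries stay as they are and only the level changes, what barrier does this step have at each level?

Tutor: Look at the bonds in `C[C@@H:8]1[C:7](C(F)(F)F)=[CH:4][CH2:1][S:9]1(=O)=O>>C/[CH:8]=[C:7](/C(F)(F)F)[CH:4]=[CH2:1].O=[S:9]=O`. C8-S9 breaks and C1-S9 breaks. No new bond forms between atoms that were apart: the three carbon-carbon links stay in place and change their order. C8-C7 rises to a double bond, C4-C1 rises to a double bond, and C7-C4 drops to a single bond. On the left stands a five-membered ring of S9, C1, C4, C7 and C8, with a methyl group on C8 and a trifluoromethyl group on C7. The sulfur leaves with its two oxygens as `O=S=O`, and the four carbons C8, C7, C4 and C1 remain as the chain of `C=C/C(=C\C)C(F)(F)F`, each group still on its carbon.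

As drawn, from left to right, this step is a cheletropic loss of sulfur dioxide from a 3-sulfolene to a diene.

Now to your question. The saddle point and the minima on both sides were optimised at B3LYP-D3(BJ)/def2-SVP. Every other level here is a single point on those geometries. Two such levels come in: M06-2X/6-311+G(d,p) and ωB97X-D/6-311+G(d,p). That leaves three questions open. How high is the barrier at each level? What reaction energy does each level give for the two sides? And how far does each single-point level stand from the level of the geometry?

The level is B3LYP-D3(BJ)/def2-SVP in the gas phase and the energies are given in electronic energy, unless something else is named; a barrier is counted from the reactant at its lowest located minimum. In the calculation, the saddle point carries a barrier of 23.8 kcal/mol in electronic energy above the reactant at its lowest located minimum at B3LYP-D3(BJ)/def2-SVP in the gas phase. The first single point assigns the same saddle point a barrier of 32.5 kcal/mol in electronic energy above the reactant at its lowest located minimum at M06-2X/6-311+G(d,p)//B3LYP-D3(BJ)/def2-SVP in the gas phase. The second single point assigns it a barrier of 34.0 kcal/mol in electronic energy above the reactant at its lowest located minimum at ωB97X-D/6-311+G(d,p)//B3LYP-D3(BJ)/def2-SVP in the gas phase.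

Now the reaction energies, for the same three levels in the same order. The step comes with a reaction energy in electronic energy between the separate, relaxed molecules of the two sides at B3LYP-D3(BJ)/def2-SVP in the gas phase that comes to 8.8 kcal/mol. Next stands a reaction energy in electronic energy between the separate, relaxed molecules of the two sides at M06-2X/6-311+G(d,p)//B3LYP-D3(BJ)/def2-SVP in the gas phase that comes to 13.4 kcal/mol. The list closes with a reaction energy in electronic energy between the separate, relaxed molecules of the two sides at ωB97X-D/6-311+G(d,p)//B3LYP-D3(BJ)/def2-SVP in the gas phase that comes to 12.6 kcal/mol.

Last come the shifts of the barrier, each taken against the level of the geometry, with the single points in the order used above. For the first single point, set against B3LYP-D3(BJ)/def2-SVP, M06-2X/6-311+G(d,p)//B3LYP-D3(BJ)/def2-SVP raises the barrier, counted from the reactant at its lowest located minimum, by 8.6 kcal/mol, both in electronic energy in the gas phase. For the second single point, set against B3LYP-D3(BJ)/def2-SVP, ωB97X-D/6-311+G(d,p)//B3LYP-D3(BJ)/def2-SVP raises the barrier, counted from the reactant at its lowest located minimum, by 10.2 kcal/mol, both in electronic energy in the gas phase.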